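`CC(C)[C+]([CH:2]=[CH2:8])[CH:7]=[CH2:1]>>CC(C)C1=[CH:7][CH2:1][CH2:8][CH+:2]1`

`CC(C)(C)[C+]([CH:2]=[CH2:8])[CH:7]=[CH2:1]>>CC(C)(C)C1=[CH:7][CH2:1][CH2:8][CH+:2]1`

The two reactions drawn here belong to one class: read from left to right, each is a 4 pi electrocyclic ring closure of a pentadienyl cation.

The two structures differ at a single place: the isopropyl group of the isopropyl member stands as a tert-butyl group in the tert-butyl member. In each reactant, that group is bonded to the carbon bearing the formal positive charge, and this carbon also carries two vinyl arms: C2 with its terminal C8, and C7 with its terminal C1. The ring closes between the two termini: C8-C1 forms, and C8-C2 and C7-C1 each drop to a single bond, while no bond breaks as drawn. The changed group sits further off from the new bond: on neither C8 nor C1, nor on an atom next to them, but on the carbon joined to C2 and C7. Each product is a five-membered carbocycle that keeps the group on a ring carbon. That ring carbon is double-bonded to C7, and the formal positive charge stands on C2.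

The barriers are given at B3LYP-D3(BJ)/def2-SVP, in the gas phase, all of them; which barrier is the lower is said only for gaps over 1.0 kcal/mol; both members' barriers are counted from the reactant at its lowest located minimum; one set of geometries, from B3LYP-D3(BJ)/def2-SVP, serves both kinds of energy, and the harmonic frequencies come from there too; the free energies are for 298.15 K, each molecule taken as an ideal gas at 1 atm.

For the isopropyl member the barrier in electronic energy is 9.0 kcal/mol, for the tert-butyl member it is 7.8 kcal/mol: the two lie 1.2 kcal/mol apart, and the tert-butyl member has the lower barrier.

The barriers in free energy are 9.8 kcal/mol for the isopropyl member and 7.9 kcal/mol for the tert-butyl member: the tert-butyl member has the lower barrier, by 1.9 kcal/mol.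

The isopropyl member's barrier moves by +0.8 kcal/mol from electronic energy to free energy, the tert-butyl member's by +0.1 kcal/mol; the tert-butyl member's barrier less the isopropyl member's makes a gap of -1.2 kcal/mol before the change and of -1.9 kcal/mol after, a move of 0.7 kcal/mol.

Taking the counted pairs of the class together, 45 pairs of 32 reactions, a single barrier moves by a median of 0.1 kcal/mol, the gap of a pair by a median of 0.2 kcal/mol, signs left aside; eight of ten gaps stay within 0.7 kcal/mol; of the 40 pairs whose gap is called in electronic energy, the order in free energy is the same in 38, the reverse in none and too close to call in 2; the count takes in this pair too.

Where a further pair of the class comes in, take the gap in electronic energy as the estimate of the gap in free energy, usually to within 0.7 kcal/mol; a single barrier moves no further here than a gap: 0.1 kcal/mol in the median against 0.2 kcal/mol; these numbers are on the change of the kind of energy alone, not on how true the harmonic treatment is.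

This pair's gap moves by 0.7 kcal/mol, within the allowance of 0.7 kcal/mol; and the order stands: the lower barrier is the tert-butyl member's in electronic energy and in free energy.

How often such an estimate holds was counted on some computed cases of the class; for further cases it may hold less often.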